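Notes on this one, starting with what the forecaster had in front of it: the two structures, the labelled atoms, the bonds that change, the level and the medium. It had no energy, no length, no charge and no orbital from the calculation.

The step as drawn: `COC(=O)[C:9]#[N+:8][S-:4].CC(C)(C)C(=O)[CH:1]=[CH2:6]>>COC(=O)[C:9]1=[N:8][S:4][C@H:1](C(=O)C(C)(C)C)[CH2:6]1`.

As drawn, from left to right, this step is a 1,3-dipolar cycloaddition of a nitrile sulfide to an alkene.

Partner A is `COC(=O)[C:9]#[N+:8][S-:4]`, which bears S4, N8 and C9, and partner B is `[CH2:6]=[CH:1]C(=O)C(C)(C)C`, which bears C1 and C6.

Reading the drawing: partner A is a linear chain with the ester group on C9, then N8 with a formal positive charge, then S4 with a formal negative charge. Partner B has the tert-butyl ketone on C1, and C6 is the methylene end of the double bond. Two bonds form, C9-C6 and S4-C1. C6-C1 drops to a single bond. C9-N8, drawn triple in partner A, is drawn double in the product. The product is a five-membered ring with sulfur and nitrogen side by side.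

Now the forecast, barrier part. The forecaster reasoned that nitrile sulfides were high-energy dipoles and easily distorted. It expected the electron-poor vinyl ketone to narrow the frontier gap further. The forecaster assumed that the cost of organising the two partners would be largely paid in the complex. The forecaster inferred a figure for the barrier from these points.

On the position of the transition state, the forecaster argued that a step in which no bond breaks should be strongly exergonic, and that the transition state should therefore be early.

Then the lengths. The forecaster pictured the ester on C9 making that carbon the electrophilic end of the dipole. It pictured the large, soft sulfur as the nucleophilic end. The forecaster thought the ketone on C1 would stabilise developing radical or anionic character at that carbon. It expected C9-C6 to be clearly advanced at the transition state. It reasoned that a carbon-carbon bond should be intrinsically shorter than a carbon-sulfur bond. It also reasoned that C6 would offer an open approach with no substituent on it. The forecaster expected S4-C1 to lag, with the large sulfur keeping its distance from C1.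

Now the calculation. The level is ωB97M-V/def2-TZVP//B3LYP-D3(BJ)/def2-SVP in the gas phase and the energies are given in free energy (low modes after Grimme, 1 M), unless something else is named; a barrier is counted from the complex of the two partners.

Shape of the profile, for the record: the path has a single stage.

How high is the climb from the complex? On the geometries optimised at B3LYP-D3(BJ)/def2-SVP, the saddle point's and those of the minima on both sides, the barrier in free energy (low modes after Grimme, 1 M) above the complex of the two partners in the gas phase comes to 10.2 kcal/mol at B3LYP-D3(BJ)/def2-SVP, 12.5 kcal/mol at M06-2X/def2-TZVP, 8.8 kcal/mol at PBE0-D3(BJ)/def2-SVP, 13.2 kcal/mol at ωB97X-D/def2-SVP and 12.2 kcal/mol at ωB97M-V/def2-TZVP.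

The blind forecast of 14.0 kcal/mol for the barrier in free energy (low modes after Grimme, 1 M) above the complex of the two partners at ωB97M-V/def2-TZVP//B3LYP-D3(BJ)/def2-SVP in the gas phase lies 1.8 kcal/mol over the calculated value and counts as a hit.

Across the step as a whole, the calculation has a reaction energy in free energy (low modes after Grimme, 1 M) between the minima at the two ends of the path at ωB97M-V/def2-TZVP//B3LYP-D3(BJ)/def2-SVP in the gas phase that comes to -44.0 kcal/mol.

Geometry next, with the carbon-carbon contact: the optimised structure has C9-C6 measuring 2.25 Å at the transition state.

The forecast of 2.20 Å for C9-C6 is 0.05 Å shorter than the calculated value and counts as a hit.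

The same structure, at the sulfur end of the dipole, has S4-C1 measuring 2.94 Å.

The forecast of 2.60 Å for S4-C1 is 0.34 Å shorter than the calculated value.

For scale, the finished ring shows C9-C6 measuring 1.52 Å at the product end of the path and S4-C1 measuring 1.89 Å.

What does each partner pay to reach that geometry? The electronic distortion energy of partner A at B3LYP-D3(BJ)/def2-SVP in the gas phase, 9.3 kcal/mol, is larger than that of partner B, 2.7 kcal/mol. Set against this stands an electronic interaction energy of -14.7 kcal/mol between the two distorted partners at the transition state at B3LYP-D3(BJ)/def2-SVP in the gas phase.

Orbitals of the two partners, for later reference. Partner A brings the HOMO of partner A at -6.5 eV at B3LYP-D3(BJ)/def2-SVP and the LUMO of partner A at -2.4 eV at B3LYP-D3(BJ)/def2-SVP. Partner B brings the HOMO of partner B at -6.8 eV at B3LYP-D3(BJ)/def2-SVP and the LUMO of partner B at -1.7 eV at B3LYP-D3(BJ)/def2-SVP. Pairing them across: the gap from the HOMO of partner A to the LUMO of partner B at B3LYP-D3(BJ)/def2-SVP, 4.8 eV, is larger than the gap from the HOMO of partner B to the LUMO of partner A at B3LYP-D3(BJ)/def2-SVP, 4.4 eV.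

On to electrons. Bond orders are Wiberg bond orders in the IAO basis and charges are IAO charges, at B3LYP-D3(BJ)/def2-SVP.

How much charge crosses between the partners? Partner A has given up 0.04 e of charge at the transition state, and partner B has taken up 0.04 e of charge at the transition state.

Atom by atom, the sulfur end opens with S4 with a charge of -0.03 e at the reactant end of the path and arrives at S4 with a charge of 0.09 e at the transition state. The dipole's carbon end opens with C9 with a charge of 0.06 e at the reactant end of the path and arrives at C9 with a charge of 0.05 e at the transition state. On partner B, the methylene end opens with C6 with a charge of -0.22 e at the reactant end of the path and arrives at C6 with a charge of -0.26 e at the transition state. The ketone-bearing carbon opens with C1 with a charge of -0.19 e at the reactant end of the path and arrives at C1 with a charge of -0.18 e at the transition state.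

Last, the bonds themselves. The two forming bonds show C9-C6 with a bond order of 0.25 and S4-C1 with a bond order of 0.16. The two multiple bonds carry C9-N8 with a bond order of 2.14 and C6-C1 with a bond order of 1.67.

How far have the forming bonds come? C9-C6 has covered 25% of the way to its product bond order, and S4-C1 has covered 17% of the way to its product bond order. On average the two forming bonds stand at 21% of their change in bond order.

That leaves the place of the saddle point along the path: the blind forecast that the transition state would be early holds: the transition state is early.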